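Let us begin with what the forecaster could see: the structures and the changing bonds on the board, with every number of the calculation out of sight. We draw `C=C/[CH:3]=[N+:8](/C)[CH2-:9].CO[C:6]#[C:7]C>>C=C[C@@H:3]1[N:8](C)[CH2:9][C:7](C)=[C:6]1OC`. The step drawn here, read from left to right, is a 1,3-dipolar cycloaddition of an azomethine ylide to an alkyne. Partner A is `C=C/[CH:3]=[N+:8](\[CH2-:9])C`, which bears C3, N8 and C9, and partner B is `C[C:7]#[C:6]OC`, which bears C6 and C7. On partner A, C3 carries the vinyl group, C9 is a bare methylene end and N8 bears a methyl group. On partner B, C6 carries the methoxy group and C7 the methyl group. Two new carbon-carbon bonds form, C3-C6 and C9-C7. The atoms C3, N8, C9, C7 and C6 end up in a five-membered ring, the C3-N8 double bond drops to a single bond, and the drawn product has a double bond between C6 and C7.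

What can be reasoned from that much? The forecaster pictured the ylide as a high-energy dipole that would add readily even to unactivated partners. It reasoned that the methoxy group would make the alkyne electron-rich and the frontier-orbital match less favourable. It expected a real barrier from this match. It thought that much of the cost would be the freedom of motion lost when two molecules combine.

Then the two new bonds. The forecaster reasoned that the methoxy group would push density onto C7. It argued that C7 would be the nucleophilic end of the alkyne and C6 the electrophilic end. It judged that C9 would be the most exposed end of the ylide. It thought that the vinyl group would shield C3 and buffer it by conjugation. The forecaster expected C9-C7 to be the shorter forming bond at the transition state and C3-C6 the longer one.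

And the look of that transition state? The forecaster reasoned that trading a triple bond and an ylide for two new single bonds and a stable ring would be strongly downhill. It concluded that the transition state would be early.

Now we lift the cover. For the energies, unless something else is named, an energy here is a free energy (harmonic, 1 atm) at PBE0-D3(BJ)/def2-TZVP on geometries from B3LYP-D3(BJ)/def2-SVP in the gas phase and a barrier is counted from the separated molecules. The saddle point we are after carries a single imaginary frequency of 308i cm-1. The climb to it comes out as an 18.1 kcal/mol barrier at PBE0-D3(BJ)/def2-TZVP//B3LYP-D3(BJ)/def2-SVP in the gas phase, in free energy (harmonic, 1 atm), above the separated molecules. The blind forecast of 17.0 kcal/mol for the barrier in free energy (harmonic, 1 atm) above the separated molecules at PBE0-D3(BJ)/def2-TZVP//B3LYP-D3(BJ)/def2-SVP in the gas phase came out 1.1 kcal/mol too low, which counts as a hit. For the step as a whole, the calculation gives a reaction energy of -66.9 kcal/mol at PBE0-D3(BJ)/def2-TZVP//B3LYP-D3(BJ)/def2-SVP in the gas phase, in free energy (harmonic, 1 atm), between the separate, relaxed molecules of the two sides.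

What does bending the two molecules cost on the way up? The electronic distortion energy of partner A at B3LYP-D3(BJ)/def2-SVP in the gas phase, 6.0 kcal/mol, is smaller than that of partner B, 9.4 kcal/mol. Next comes an electronic interaction energy of -13.7 kcal/mol between the two distorted partners at the transition state at B3LYP-D3(BJ)/def2-SVP in the gas phase.

Let us look at the geometry of the saddle point, bond by bond. The optimised structure has a C3-C6 distance of 2.41 Å at the transition state. The forecast of 2.48 Å for C3-C6 came out 0.07 Å too long, which counts as a hit. The companion bond comes in with a C9-C7 distance of 2.51 Å. The forecast of 2.22 Å for C9-C7 came out 0.29 Å too short. Set side by side, C3-C6 at the transition state, 2.41 Å, is shorter than C9-C7, 2.51 Å. The forecast that C9-C7 would be the shorter forming bond does not hold. The product ring has a C3-C6 distance of 1.52 Å at the product end of the path and a C9-C7 distance of 1.51 Å.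

How far have the electrons moved by this point? Here the charges are IAO charges and the bond orders are of Wiberg's kind, in the IAO basis, at B3LYP-D3(BJ)/def2-SVP. Between the molecules, partner A has given up 0.13 e of charge at the transition state, and partner B has taken up 0.13 e of charge at the transition state. The new bonds appear as C3-C6 with a bond order of 0.19 at the transition state and C9-C7 with a bond order of 0.20. The bonds already on the board stand at C3-N8 with a bond order of 1.27, C6-C7 with a bond order of 2.47 and N8-C9 with a bond order of 1.35. Averaging over the new pair, the two forming bonds have made 20% of their change in bond order on average. The structure carries a synchronicity of 0.98 at the transition state, and C9-C7 and C3-C6 are about equally far along at the transition state. Over the whole path, along the path the bonds change in one stage. As for the place of the saddle point on that path, the blind forecast that the transition state would be early holds: the transition state is early.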